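`C1CC[CH:3]=[N+:4]([O-:7])C1.c1cc([C:1]#[CH:6])co1`

Five atoms make up the ring in which the bonds change: C3, N4 and O7 on one partner, C1 and C6 on the other. Here is the reaction as drawn, with those atoms labelled: `C1CC[CH:3]=[N+:4]([O-:7])C1.c1cc([C:1]#[CH:6])co1>>c1cc([C:1]2=[CH:6][O:7][N:4]3CCCC[C@@H:3]32)co1`. As drawn, from left to right, this step is a 1,3-dipolar cycloaddition of a nitrone to an alkyne.

Take the nitrone. It is a six-membered ring with one nitrogen in it. In the drawing, C3 carries one hydrogen and a double bond to N4, N4 has the formal plus charge, and O7 is bound to N4 with the formal minus charge. Now the alkyne. C1 carries the furan ring and a triple bond to C6, and C6 carries one hydrogen.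

On the right-hand side the two partners have become one molecule. Two bonds form: C3-C1 and O7-C6. C3-N4 drops to a single bond, and C1-C6 is drawn as a double bond on the product side. The furan ring stays on C1, and C6 keeps its hydrogen. So a new ring closes through C3, C1, C6, O7 and N4, and it shares the C3-N4 bond with the old ring. C3 ends up bound to its hydrogen, to C1, to N4 and to a ring carbon.

That much can be read from the drawing. How the path runs between its two ends takes numbers, and numbers need ground rules: energies are given in electronic energy at B3LYP-D3(BJ)/def2-SVP in the gas phase and a barrier is counted from the complex of the two partners, unless something else is named. Also, bond orders are Wiberg bond orders in the IAO basis.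

The bonds to watch are C3-C1 and O7-C6. Where does the transition state lie? The transition state comes at 43% of the stretch of the path in which the bonds change. For C3-C1 and O7-C6 at that spot, at 43% of the stretch of the path in which the bonds change, the electronic energy at B3LYP-D3(BJ)/def2-SVP in the gas phase is 16.7 kcal/mol above the complex of the two partners, with C3-C1 at 2.28 Å (bond order 0.30), O7-C6 at 1.93 Å (0.43).

How high is the climb? It comes out as a 16.7 kcal/mol barrier at B3LYP-D3(BJ)/def2-SVP in the gas phase, in electronic energy, above the complex of the two partners. Beside it stands a 19.7 kcal/mol barrier at ωB97M-V/def2-TZVP//B3LYP-D3(BJ)/def2-SVP in the gas phase, in electronic energy, above the complex of the two partners.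

How far has the pair of new bonds come at that saddle? The two forming bonds have made 34% of their change in bond order at the transition state, on average: by that measure (under 40% early, over 60% late) it is early; where it lies on the way, in per cent of the stretch, is another measure. Along the path the bonds change in one stage.

Then, for C3-C1 and O7-C6, at 97% of the stretch of the path in which the bonds change, the electronic energy at B3LYP-D3(BJ)/def2-SVP in the gas phase is 22.7 kcal/mol below the complex of the two partners, with C3-C1 at 1.60 Å (bond order 0.92), O7-C6 at 1.39 Å (1.03). The path goes on beyond the point at 97% of that stretch: the energy there is still 15.5 kcal/mol above the minimum at the product end of the path. The step has a reaction energy of -38.2 kcal/mol at B3LYP-D3(BJ)/def2-SVP in the gas phase, in electronic energy, between the minima at the two ends of the path.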